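What happens to the atoms in this step, and how high is its barrier?

Let us begin with the groups on the reacting atoms, which you can read straight off the drawing: `C/[N:1]=[N+:5](\C)[N-:8]C(=O)C(F)(F)F.C/[CH:7]=[CH:2]/OC(F)(F)F>>C[N:1]1[N:5](C)[N:8](C(=O)C(F)(F)F)[C@H:2](OC(F)(F)F)[C@H:7]1C`.

The step drawn here, read from left to right, is a 1,3-dipolar cycloaddition of an azimine to an alkene.

The three nitrogens of the azimine form a chain. N1, at one end, carries a methyl group and is drawn with a double bond to N5. N5, the middle atom, carries a second methyl group and the formal positive charge. N8, at the other end, carries the formal negative charge and a trifluoroacetyl group, attached through its carbonyl carbon. In the alkene, C7 bears a methyl group and a hydrogen, while C2 bears a hydrogen and a trifluoromethoxy group, attached through its oxygen. The methyl group and that oxygen stand trans across the double bond C7-C2.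

Now for the bonds. Two bonds form: N1-C7 joins the chain end bearing a methyl group to the alkene carbon bearing a methyl group, and N8-C2 joins the acylated end to the carbon bearing the trifluoromethoxy group. N1-N5 drops to a single bond, and C7-C2 drops to a single bond. The transition state has the endo shape. Endo and exo go by the alkene's methyl group here, and not by its ether group. The product is an uncharged five-membered ring of three nitrogens and two carbons, in which C2 and C7 are stereocentres, each drawn with a defined configuration.

Both barriers count from the separated molecules, at B3LYP-D3(BJ)/def2-SVP in the gas phase, with geometries and harmonic frequencies of that level; in this class two molecules meet at the saddle point.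

The energy that vibrations keep at absolute zero, the zero-point energy, differs between starting point and saddle point: that difference is added to the electronic barrier.

+1.7 kcal/mol: that is the correction of this step, whose barrier is 7.8 kcal/mol in electronic energy and 9.5 kcal/mol with zero-point energy.

In the 198 steps counted for this class the median correction is +1.6 kcal/mol, four in five from +1.2 kcal/mol to +2.0 kcal/mol; this step's correction lies inside that range.

With 1.6 kcal/mol added, the electronic barrier met the barrier with zero-point energy within 0.4 kcal/mol in at least four of five counted steps; the same serves for a further step of the class.

Here: 7.8 kcal/mol plus 1.6 kcal/mol makes 9.4 kcal/mol, against 9.5 kcal/mol computed: 0.1 kcal/mol apart, inside the margin.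

How often such an estimate holds was counted on some computed cases of the class; for further cases it may hold less often.

B3LYP-D3(BJ)/def2-SVP puts this step's electronic barrier too low: on the same geometries ωB97M-V/def2-TZVP gives 17.9 kcal/mol.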